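`C/[CH:2]=[CH:8]/[CH-:5][N+:6](c1ccc(C#N)cc1)=[CH2:1]>>C[C@H:2]1[CH2:1][N:6](c2ccc(C#N)cc2)[CH:5]=[CH:8]1`

`C[N+:6](=[CH2:1])[CH-:5]/[CH:8]=[CH:2]/C>>C[N:6]1[CH2:1][C@@H:2](C)[CH:8]=[CH:5]1`

The pair shown is made of two reactions of a single class: each time, from left to right as drawn, a 1,5-electrocyclisation of a C-vinyl azomethine ylide.

Same in both members: the chain of atoms C1, N6, C5, C8, C2, with a methyl group on C2 at its end. That methyl stays put in my notes as a fixed feature and is separate from the group that varies. On the left-hand side of each reaction the chain is open. C1 is a methylene end double-bonded to N6, N6 carries the formal plus charge, and C5 carries the formal minus charge. C5 is joined by a single bond to C8, and C8 is double-bonded to C2. On the right-hand side of each stands a neutral five-membered ring made of N6, C1, C2, C8 and C5. The new bond is C1-C2, and it closes the ring. No pair of atoms bonded on the left has come apart on the right. As drawn, N6-C1 drops to a single bond, C8-C2 drops to a single bond, and C5-C8 rises to a double bond. The group that varies sits on N6 on both sides: a 4-cyanophenyl group in the 4-cyanophenyl member, a methyl group in the methyl member. N6 is itself an atom whose bonds change, and on the right-hand side it is a ring atom bonded to C1 and C5.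

Neither the level nor the medium changes: each number is a reaction energy at B3LYP-D3(BJ)/def2-SVP in the gas phase; either member's reaction energy is a difference between the reactant and the product, each at its lowest located minimum: right-hand side less left-hand side; reactants and products keep the structures optimised at B3LYP-D3(BJ)/def2-SVP, where their harmonic frequencies are computed as well; a difference of 1.0 kcal/mol or less is too close to call; above that, the lower reaction energy is the more negative or less positive one; each free energy is that of ideal gases at 1 atm and 298.15 K.

For the reaction energy in electronic energy the calculation returns -45.1 kcal/mol for the 4-cyanophenyl member and -36.0 kcal/mol for the methyl member; the 4-cyanophenyl member's reaction energy is the lower of the two, by 9.1 kcal/mol.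

Taken in free energy, the reaction energy is -41.5 kcal/mol in the 4-cyanophenyl member's case and -31.9 kcal/mol in the methyl member's; the 4-cyanophenyl member's reaction energy is the lower of the two, by 9.6 kcal/mol.

The methyl member's reaction energy less the 4-cyanophenyl member's equals the energy of an exchange on paper, in which the methyl member's reaction runs forwards and the 4-cyanophenyl member's backwards.

The 4-cyanophenyl member's reaction energy shifts by +3.6 kcal/mol between electronic energy and free energy; the methyl member's shifts by +4.1 kcal/mol; the difference reads +9.1 kcal/mol in electronic energy and +9.6 kcal/mol in free energy and so changes by 0.5 kcal/mol.

Within the class (154 counted pairs from 112 reactions), 0.3 kcal/mol is the median size of a difference's change, 2.7 kcal/mol that of a reaction energy's shift; in eight pairs out of ten the change is 0.8 kcal/mol or less; for the 132 pairs that can be ranked in electronic energy, the ranking in free energy is the same in 125, reversed in none and too close to call in 7; this pair is one of the pairs counted for the class.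

If a pair is a new one of this class, take the difference as it stands in electronic energy and use that value in free energy: eight pairs out of ten stay within 0.8 kcal/mol; of the 132 ranked pairs the ranking survives in 125; one reaction energy alone shifts by 2.7 kcal/mol in the median, at least double the 0.3 kcal/mol of a difference; the 0.8 kcal/mol reflects how the differences scatter, not how accurate the harmonic treatment is.

This pair's own difference changes by 0.5 kcal/mol between the two settings, within the rule's 0.8 kcal/mol; the 4-cyanophenyl member stays the lower member, in electronic energy and in free energy.

How often such an estimate holds was counted on some computed cases of the class; for further cases it may hold less often.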